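How far has each bond come at the top of this step, and how high is that top? The step as drawn is `O=[N+]([O-])c1ccc[nH:5][c:6]1=[O:1].[OH2:8]>>O=[N+]([O-])c1ccc[n:5][c:6]1[OH:1].[OH2:8]`.

The step drawn here, read from left to right, is a tautomerisation by a 1,3-proton shift over one relay molecule.

Partner A is `[O:1]=[c:6]1[nH:5]cccc1[N+](=O)[O-]`, which bears O1, H5, N5 and C6, and partner B is `[OH2:8]`, which bears H8 and O8. The ring of partner A has six atoms, with N5 and C6 side by side; C6 carries O1 by a double bond, N5 carries H5, and the nitro group stands on the ring carbon next to C6. Reading the two sides against each other, two bonds form, H5-O8 and O1-H8, and two break, H5-N5 and O8-H8. C6-O1 drops to a single bond.

So the water molecule receives one hydrogen and surrenders another. Are these two transfers separate events, with a stop between them? The path runs in one stage. Within each hydrogen's transfer, how are the old and the new bond coupled? Along the path H5-O8 and H5-N5 change together, and along the path O1-H8 and O8-H8 change together.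

What does the structure at the saddle point look like? The optimised geometry has H5-O8 at 1.11 Å and O1-H8 at 1.36 Å and H5-N5 at 1.45 Å and O8-H8 at 1.11 Å at the transition state.

Distances give the shape, yet how far has each bond actually travelled? For that question, bond orders are Wiberg bond orders in the IAO basis and charges are IAO charges, at B3LYP-D3(BJ)/ma-def2-SVP (with p functions on hydrogen). Take H5 and its two bonds: H5-O8 has made 65% of its change in bond order at the transition state, and H5-N5 has made 65% of its change in bond order. Now H8 and its two bonds: O1-H8 has made 39% of its change in bond order, and O8-H8 has made 38% of its change in bond order. Where, then, does the saddle point lie between the two ends? The four forming and breaking bonds have made 52% of their change in bond order on average, and this is a central transition state.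

Does charge pass between the partners on the way up, and in which direction? Partner B has given up 0.15 e of charge at the transition state, and partner A has taken up 0.15 e of charge at the transition state.

What does it cost to bend each partner into shape? Energies need a convention before they can be compared: unless something else is named, an energy here is an electronic energy at ωB97M-V/def2-TZVP on geometries from B3LYP-D3(BJ)/ma-def2-SVP (with p functions on hydrogen) in a conductor-like polarizable continuum model of water, and a barrier is counted from the separated molecules; the geometries were optimised in that medium too. In the calculation, the electronic distortion energy of partner B at B3LYP-D3(BJ)/ma-def2-SVP (with p functions on hydrogen) in a conductor-like polarizable continuum model of water, 9.9 kcal/mol, is smaller than that of partner A, 45.7 kcal/mol. Set against these costs is an electronic interaction energy of -45.5 kcal/mol between the two distorted partners at the transition state at B3LYP-D3(BJ)/ma-def2-SVP (with p functions on hydrogen) in a conductor-like polarizable continuum model of water.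

How high is the top, then? The calculation gives a barrier in electronic energy above the separated molecules at ωB97M-V/def2-TZVP//B3LYP-D3(BJ)/ma-def2-SVP (with p functions on hydrogen) in a conductor-like polarizable continuum model of water that comes to 11.4 kcal/mol. And where does the step end? Its far side comes with a 3.1 kcal/mol reaction energy in electronic energy between the separate, relaxed molecules of the two sides at ωB97M-V/def2-TZVP//B3LYP-D3(BJ)/ma-def2-SVP (with p functions on hydrogen) in a conductor-like polarizable continuum model of water.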